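Groups first, reading them straight off the drawing: `COC[C:9](=[CH2:2])[CH2:3][N+:7](C)(C)[O-:6]>>COC[C:9]([CH2:2][O:6][N:7](C)C)=[CH2:3]`. N7 carries two methyl groups, the oxygen O6 and the methylene C3, with a formal positive charge on N7 and a formal negative charge on O6. C3 is joined to C9, and C9 carries the methoxymethyl group and a double bond to the terminal methylene C2. So the allyl unit is C2, C9, C3, with N7 on the C3 end and nothing beyond the methylene at the C2 end. As drawn, from left to right, this step is a [2,3]-Meisenheimer rearrangement of an allylic amine oxide.

Now the bonds, for my own later use. The chain O6, N7, C3, C9, C2 runs from the oxygen to the open methylene end, and the new bond joins the two ends of that chain: C2-O6 forms. C3-N7 breaks in the same step. C2-C9 drops to a single bond, and C9-C3 rises to a double bond. New in the product: C2 is a saturated methylene bearing O6, O6 bridges C2 and N7, C3 is the terminal methylene of the double bond, and neither N7 nor O6 has a formal charge.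

The geometries come from B3LYP-D3(BJ)/def2-SVP; the barriers, electronic energies in the gas phase, count from the reactant at its lowest located minimum. -1.7 kcal/mol: by so much this step's barrier moves from M06-2X/def2-TZVP, 27.0 kcal/mol, to ωB97M-V/def2-TZVP, 25.3 kcal/mol. That move has a median of -1.5 kcal/mol in its class (33 steps computed alike) and runs from -1.9 kcal/mol to +0.2 kcal/mol in eight of ten: this step lies inside that span. A median move of -1.5 kcal/mol is less than the scatter around it: the allowance counts for more than the median; for a next step of this class computed alike, add the class's median to its barrier at M06-2X/def2-TZVP and allow 1.7 kcal/mol either way for the barrier at ωB97M-V/def2-TZVP: in the class itself that held for eight of ten or more of the steps. With nothing added this step's barriers at M06-2X/def2-TZVP and at ωB97M-V/def2-TZVP lie 1.7 kcal/mol apart; adding the median gives 25.5 kcal/mol and leaves 0.2 kcal/mol: within the allowance. This step is one of the 33 steps counted.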